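As drawn, `CO[c:9]1o[cH:2][cH:4][cH:3]1.CC(=O)OC[CH:1]=[O:5]>>CO[C@@:9]12O[C@@H:2]([CH:4]=[CH:3]1)[O:5][C@@H:1]2COC(C)=O` joins the furan `CO[c:9]1[cH:3][cH:4][cH:2]o1` to the aldehyde `CC(=O)OC[CH:1]=[O:5]`. The methoxy group sits on C9, the ring carbon that bonds to the aldehyde carbon C1, while C2, on the other side of the ring oxygen, carries only hydrogen and bonds to the aldehyde oxygen O5. Two bonds form, C9-C1 and C2-O5. Across the step C3-C4 rises to a double bond, C9-C3 and C4-C2 drop to single bonds, and C1-O5 drops to a single bond. The second member, `CC(=O)N[c:9]1[cH:3][cH:4][cH:2]o1`, carries an acetamido group on C9 in place of the methoxy group, and nothing else differs. The change sits directly on an atom that takes a new bond.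

From the structures one would expect the aldehyde to be the electron-poor component, and the reaction should then depend on how well the group on C9 feeds electron density into the furan. The forecaster reasoned, mistakenly, that the acetamido nitrogen would donate at least as strongly as the methoxy oxygen, even with part of its lone pair drawn into the acetyl carbonyl; acetamido is normally the weaker donor of the two. The forecaster pictured the hydrogen on that nitrogen reaching toward O5 or the ester carbonyl, in a stabilising contact that the methoxy member would lack. The larger amide was thought to cost something against the forming ring, but the forecaster judged the help to outweigh it. The forecaster concluded that the acetamido member would have the lower barrier, and it guessed a figure for the gap.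

Here the level is ωB97M-V/def2-TZVP//B3LYP-D3(BJ)/def2-SVP in the gas phase, energies are told in electronic energy and a barrier is measured from the separated molecules, save where something else is named. The blind forecast that the acetamido member would have the lower barrier holds: the barrier in electronic energy above the separated molecules at ωB97M-V/def2-TZVP//B3LYP-D3(BJ)/def2-SVP in the gas phase for the acetamido member, 20.3 kcal/mol, is lower than that for the methoxy member, 24.6 kcal/mol. In the calculation, the barrier in electronic energy above the separated molecules at ωB97M-V/def2-TZVP//B3LYP-D3(BJ)/def2-SVP in the gas phase of the acetamido member lies 4.3 kcal/mol below that of the methoxy member. On the size of that gap, the blind forecast of 2.0 kcal/mol for the gap by which the acetamido member would lie below the other, both barriers taken in electronic energy above the separated molecules at ωB97M-V/def2-TZVP//B3LYP-D3(BJ)/def2-SVP in the gas phase, came out 2.3 kcal/mol too small.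

At each transition state the reacting atoms form a ring of six atoms, and the shape is exo with acetoxymethyl as the reference group. The changed group stands on C9. The bond to ask about next is C9-C1, and the optimised structures show lengths of 1.93 Å for C9-C1 and 1.95 Å for C2-O5 at the transition state of the methoxy member and lengths of 1.91 Å for C9-C1 and 2.02 Å for C2-O5 at the transition state of the acetamido member. Bond orders are Wiberg bond orders in the IAO basis, at B3LYP-D3(BJ)/def2-SVP. On these terms, the two members are about the same in the C9-C1 distance, the share of its change in bond order that C9-C1 has made and the share of its change in bond order that C2-O5 has made, all at the transition state. At the transition state of the acetamido member, C9-C1 is further along than C2-O5.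

The remaining new bond is C2-O5, at the ring carbon that carries only hydrogen. Here C2-O5 at the transition state of the methoxy member, 1.95 Å, is shorter than that bond at the transition state of the acetamido member, 2.02 Å. Along the path, the transition state is central in both members. The step ends in bicyclic products such as `CO[C@@]12C=C[C@@H](O[C@@H]1COC(C)=O)O2`, and the reaction energy in electronic energy between the separate, relaxed molecules of the two sides at ωB97M-V/def2-TZVP//B3LYP-D3(BJ)/def2-SVP in the gas phase for the acetamido member, -3.7 kcal/mol, is lower than that for the methoxy member, -2.6 kcal/mol.

Does the C2-O5 distance at the transition state go along with the barrier in this pair?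

In this pair the lower barrier in electronic energy above the separated molecules at ωB97M-V/def2-TZVP//B3LYP-D3(BJ)/def2-SVP in the gas phase goes with the longer C2-O5 distance at the transition state.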